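Notes to self on one cycloaddition, starting from the drawings. The diene is `N#C[C:7]1=[CH:5]C[CH:3]=[CH:4]1`, a five-membered ring with a methylene group between C5 and C3 and a cyano group on C7. C7 is an inner carbon of the diene, joined to the terminus C5 and to C4. The partner is `N#C[CH:8]=[CH2:1]`, whose cyano group stands on C8, while C1 is a plain methylene end. Two bonds form: C5-C8 forms and C3-C1 forms. C7-C4 rises to a double bond, while C5-C7, C4-C3 and C8-C1 each drop to a single bond. The product is the bicycle `N#CC1=C[C@@H]2C[C@H]1[C@@H](C#N)C2`. At the transition state the reacting atoms form a ring of six atoms, and the path treated is the exo one.

What would one say without a computer? The forecaster reasoned that a cyano group on the diene should weaken its interaction with the alkene, while the cyano group on the alkene should help. It expected the climb to be somewhat greater than for the parent diene, although the rigid ring should keep the diene termini close. For the reaction energy, the forecaster argued that trading two pi bonds for two sigma bonds should release much energy.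

Now the energies, convention up front: barriers are counted from the separated molecules; unless something else is named they are given in electronic energy, in the gas phase, at ωB97M-V/def2-TZVP//B3LYP-D3(BJ)/def2-SVP. For this saddle point the calculation gives a barrier in electronic energy above the separated molecules at ωB97M-V/def2-TZVP//B3LYP-D3(BJ)/def2-SVP in the gas phase that comes to 14.9 kcal/mol. On the height of the climb, the blind forecast of 18.0 kcal/mol for the barrier in electronic energy above the separated molecules at ωB97M-V/def2-TZVP//B3LYP-D3(BJ)/def2-SVP in the gas phase was 3.1 kcal/mol too high. The blind forecast of -31.0 kcal/mol for the reaction energy in electronic energy between the separate, relaxed molecules of the two sides at ωB97M-V/def2-TZVP//B3LYP-D3(BJ)/def2-SVP in the gas phase was 0.4 kcal/mol too high, which counts as a hit.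

Next, the starting point of the count. With the other zero the same saddle point has a barrier in electronic energy above the complex of the two partners at ωB97M-V/def2-TZVP//B3LYP-D3(BJ)/def2-SVP in the gas phase that comes to 20.7 kcal/mol. At the level of the geometries, counted from the complex of the two partners the barrier in electronic energy at B3LYP-D3(BJ)/def2-SVP in the gas phase is 7.1 kcal/mol higher than counted from the separated molecules. One caution: in a basis of this size each partner borrows the other's basis functions once the two are close, which lowers the complex and the transition state by a few kcal/mol against the separated molecules (basis-set superposition).

Then the level of theory, geometries unchanged: keeping the structures of the saddle point and of the minima on both sides as B3LYP-D3(BJ)/def2-SVP gave them, the barrier in electronic energy above the separated molecules in the gas phase is 9.7 kcal/mol at B3LYP-D3(BJ)/def2-SVP, 17.9 kcal/mol at B3LYP/6-31G(d), 8.9 kcal/mol at B3LYP-D3(BJ)/6-31G(d), 11.0 kcal/mol at M06-2X/6-31G(d) and 14.9 kcal/mol at ωB97M-V/def2-TZVP. Against the geometry's own level, in electronic energy in the gas phase, the change from B3LYP-D3(BJ)/def2-SVP to B3LYP/6-31G(d)//B3LYP-D3(BJ)/def2-SVP raises the barrier, counted from the separated molecules, by 8.2 kcal/mol. With the dispersion term kept, in electronic energy in the gas phase, the change from B3LYP-D3(BJ)/def2-SVP to B3LYP-D3(BJ)/6-31G(d)//B3LYP-D3(BJ)/def2-SVP moves the barrier, counted from the separated molecules, by 0.8 kcal/mol, which counts as about the same. For the remaining functional, in electronic energy in the gas phase, the change from B3LYP-D3(BJ)/def2-SVP to M06-2X/6-31G(d)//B3LYP-D3(BJ)/def2-SVP raises the barrier, counted from the separated molecules, by 1.3 kcal/mol.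

Solvent models to finish. For the polar medium, going from the gas phase to the SMD (solvation model based on density) continuum model of acetonitrile at B3LYP-D3(BJ)/def2-SVP, in electronic energy, moves the barrier, counted from the separated molecules, by 0.2 kcal/mol, which counts as about the same. For the other medium, going from the gas phase to the SMD (solvation model based on density) continuum model of toluene at B3LYP-D3(BJ)/def2-SVP, in electronic energy, moves the barrier, counted from the separated molecules, by 0.8 kcal/mol, which counts as about the same.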